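On seeing `[H]/N=[CH:7]\[N:4](O)N/[CH:5]=[N:9]\C>>[H]/N=[CH:7]\[N:9](C)[C@@H:5]1N[N:4]1O`, the forecaster thought of a shift of one carbon from nitrogen to nitrogen.

I read the drawing myself before going on. On the left, C7 is double-bonded to a nitrogen that carries one hydrogen, and C7 sits on N4. N4 carries the hydroxy group and a second nitrogen with one hydrogen. That nitrogen leads to C5. C5 is double-bonded to N9, and N9 carries the methyl group. On the right, C7 sits on N9. C5, N4 and the nitrogen between them now make a three-membered ring. I commit to the bookkeeping. N4-C5 forms. C7-N9 forms. N4-C7 breaks. C5-N9 drops to a single bond. So two bonds form and one breaks. The hydroxy group stays on N4, and the methyl group stays on N9.

The forecaster pictured N4, C7, N9 and C5 in one four-centre arrangement. It reasoned that such a shift should be electronically disfavoured and geometrically cramped. The forecaster argued that no external base would help. The product would carry a three-membered ring with two nitrogens, and it would lose the conjugation of the reactant. The forecaster inferred a barrier from all this and wrote down a figure. The forecaster expected the reaction to end above its start, so the transition state should look like the product. It reasoned that both forming bonds would be well along by then and that N4-C7 would be largely gone. The forecaster judged that ring closure on a nearby carbon would have less distance to cover than the migration of C7 to N9, so N4-C5 should be the shorter forming bond. The forecaster concluded that the transition state would be late.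

Now to the calculation. What follows is electronic energy at ωB97M-V/def2-TZVP on geometries from B3LYP-D3(BJ)/def2-SVP in the gas phase wherever nothing else is named, with each barrier counted from the minimum at the reactant end of the path. I start with the saddle point itself. It carries a single imaginary frequency of 300i cm-1, and the path runs in one stage. How high does it stand? The barrier in electronic energy above the minimum at the reactant end of the path in the gas phase, always with the saddle point and the minima on both sides as optimised at B3LYP-D3(BJ)/def2-SVP, comes to 82.3 kcal/mol at B3LYP-D3(BJ)/def2-SVP, 79.2 kcal/mol at M06-2X/def2-TZVP and 79.9 kcal/mol at ωB97M-V/def2-TZVP. The blind forecast of 45.0 kcal/mol for the barrier in electronic energy above the minimum at the reactant end of the path at ωB97M-V/def2-TZVP//B3LYP-D3(BJ)/def2-SVP in the gas phase came out 34.9 kcal/mol too low.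

I move on to the geometry, one bond at a time. The bond that closes the small ring comes next. The optimised structure has an N4-C5 distance of 1.47 Å at the transition state. The forecast of 1.85 Å for N4-C5 came out 0.38 Å too long. At the far end, the same bond settles at an N4-C5 distance of 1.42 Å at the product end of the path.

Now the arrival of the carbon at the methylated nitrogen. The saddle point holds a C7-N9 distance of 2.02 Å at the transition state. The forecast of 1.95 Å for C7-N9 came out 0.07 Å too short, which counts as a hit. The finished bond comes at a C7-N9 distance of 1.39 Å at the product end of the path.

That leaves the bond that breaks. It starts from an N4-C7 distance of 1.41 Å at the reactant end of the path and stands at an N4-C7 distance of 1.61 Å at the transition state.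

Which atoms carry the motion across the saddle? In the imaginary mode, C7-N9 makes up 73% of the stretching of the three forming and breaking bonds in the imaginary mode. Beside that, N4-C7 makes up 24% of the stretching of the three forming and breaking bonds in the imaginary mode, and N4-C5 makes up 3% of the stretching of the three forming and breaking bonds in the imaginary mode.

I want the electrons next. Charges are IAO charges and bond orders are Wiberg bond orders in the IAO basis, at B3LYP-D3(BJ)/def2-SVP. On the atom that bears the hydroxy group I set side by side N4 with a charge of 0.01 e at the reactant end of the path and N4 with a charge of 0.19 e at the transition state. On the methylated nitrogen I set N9 with a charge of -0.32 e at the reactant end of the path and N9 with a charge of -0.44 e at the transition state.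

Now the bond orders, which tell me how far each change has come. The saddle point has N4-C5 with a bond order of 0.82, C7-N9 with a bond order of 0.39 and N4-C7 with a bond order of 0.70. The bond drawn double on the left appears as C5-N9 with a bond order of 1.21. I turn those into progress. N4-C5 has covered 84% of the way to its product bond order. C7-N9 has covered 34% of the way to its product bond order. N4-C7 has covered 34% of the way to its product bond order. By this measure, C7-N9 is less formed and N4-C7 less broken than the forecaster expected. On average the three forming and breaking bonds stand at 51% of their change in bond order. The blind forecast that the transition state would be late does not hold: the transition state is central.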